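Notes to self on a forecast-versus-calculation check. The forecaster could see the two drawn reactants, the drawn product, the list of bonds that change and the level of theory that was asked for. It saw no energy, no length and no bond order. The whole reaction is `CC(=O)O/[CH:4]=[CH:9]/[CH:8]=[CH2:7].N#C[CH:1]=[CH2:2]>>CC(=O)O[C@H:4]1[CH:9]=[CH:8][CH2:7][C@H:1](C#N)[CH2:2]1`. To fix the names, partner A is `[CH2:7]=[CH:8]/[CH:9]=[CH:4]/OC(C)=O`, which bears C4, C7, C8 and C9, and partner B is `[CH2:2]=[CH:1]C#N`, which bears C1 and C2.

What anyone can read off the drawing comes next. C4 carries the acetoxy group and C7 is the methylene end of the same four-carbon chain. C1 carries the cyano group and C2 is the methylene end of the alkene. C7-C1 forms and C4-C2 forms, so a six-membered ring closes. Inside that ring C8-C9 rises to a double bond. C7-C8 drops to a single bond, C9-C4 drops to a single bond and C1-C2 drops to a single bond. In the product, C4 and C1 are separated by C2.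

Now the forecast. The forecaster reasoned that the oxygen on C4 pushes electron density toward C7 and that the cyano group makes C2 the electrophilic end of the alkene. It noted that these two carbons do not bond to each other here, and it still expected the two new bonds to be unequal at the saddle point. The forecaster judged that C7-C1 would be the tighter contact and that C4-C2 would trail it. For the barrier, the forecaster thought of an activated alkene meeting an oxygen-bearing four-carbon chain in the gas phase, and it expected an electronic barrier to suit that pairing. On the position of the saddle point, the forecaster argued that the forming bonds should still be long and that the chain should not yet be much distorted, so it expected an early transition state.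

On to the optimised saddle point, where the reacting atoms make a ring of six atoms in the exo arrangement. The geometry there has C7-C1 measuring 2.35 Å at the transition state. The forecast of 2.20 Å for C7-C1 was 0.15 Å too short, which counts as a hit. The other new contact appears with C4-C2 measuring 2.15 Å. For this second length, the forecast of 2.45 Å for C4-C2 was 0.30 Å too long. The guess that C7-C1 would be the tighter contact did not hold: C4-C2 is the shorter of the two.

Before the energies I need the convention: the level is ωB97M-V/def2-TZVP//B3LYP-D3(BJ)/def2-SVP in the gas phase and the energies are given in electronic energy, unless something else is named; a barrier is counted from the separated molecules. At the level of the geometry itself the climb comes out as a barrier of 12.4 kcal/mol in electronic energy above the separated molecules at B3LYP-D3(BJ)/def2-SVP in the gas phase. The refined single point yields a barrier of 18.5 kcal/mol in electronic energy above the separated molecules at ωB97M-V/def2-TZVP//B3LYP-D3(BJ)/def2-SVP in the gas phase. On the height of the climb, the blind forecast of 18.5 kcal/mol for the barrier in electronic energy above the separated molecules at ωB97M-V/def2-TZVP//B3LYP-D3(BJ)/def2-SVP in the gas phase was exactly right, which counts as a hit. For the far side of the path, the calculation finds a reaction energy of -48.3 kcal/mol in electronic energy between the separate, relaxed molecules of the two sides at ωB97M-V/def2-TZVP//B3LYP-D3(BJ)/def2-SVP in the gas phase.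

What is left is how far the bonding has moved at the saddle point. A definition to start with: by bond order is meant the Wiberg bond order in the IAO basis, by charge the IAO charge, at B3LYP-D3(BJ)/def2-SVP. In these terms, C7-C1 has made 31% of its change in bond order at the transition state, and C4-C2 has made 40% of its change in bond order. As a mean over both, the two forming bonds have made 36% of their change in bond order on average. Concerning the position of the saddle point along the path: the blind forecast that the transition state would be early holds: the saddle point is early.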